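What changes in this step, and what can I allow for when I meet a barrier for the next step of the same class?

Begin with what sits on the reacting atoms in the reaction as drawn, `Clc1ccc(C[S:2][O:9][CH2:4][C:7]#[CH:5])cc1>>Clc1ccc(C[S@:2]([CH:5]=[C:7]=[CH2:4])=[O:9])cc1`. The step drawn here, read from left to right, is a [2,3]-sigmatropic rearrangement of a propargylic sulfenate to an allenyl sulfoxide.

On the left, S2 is bonded to two atoms. One is the methylene carbon of a benzyl group, whose ring carries chlorine in the para position. The other is O9, which links the sulfur to the propargyl chain. O9 is singly bonded to S2 and to C4. C4 is a methylene carbon with two hydrogens, and it is joined to C7. C7 bears no hydrogen and is triple-bonded to C5, the terminal alkyne carbon with its one hydrogen. The reacting atoms therefore run in a chain of five: S2, O9, C4, C7, C5. Sulfur stands at one end of this chain and the alkyne terminus at the other. The benzyl group and its chlorine stand outside the chain, and none of their bonds changes.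

Now read across the arrow. One bond forms, C5-S2, and joins the two ends of the chain. One bond breaks, C4-O9, and this leaves O9 on sulfur alone. At the saddle point the reacting atoms form a ring of five atoms. In the product, O9-S2 rises to a double bond, C7-C4 rises to a double bond, and C5-C7 drops to a double bond. C5, C7 and C4 are now an allene with C7 at its centre and C4 as its methylene end. S2 bears three different groups, and the product is drawn with a defined configuration at sulfur.

Barriers from the reactant at its lowest located minimum, in electronic energy, in the gas phase, on geometries optimised at B3LYP-D3(BJ)/def2-SVP. At B3LYP/def2-SVP this step's barrier is 25.1 kcal/mol, at B3LYP-D3(BJ)/def2-SVP 21.2 kcal/mol: a move by -3.9 kcal/mol. The class's own record, 65 steps computed alike: a median move of -2.3 kcal/mol, eight of ten from -4.0 kcal/mol to -0.8 kcal/mol: this step lies inside that span. In eight of ten or more of these steps the class's median, added to the barrier at B3LYP/def2-SVP, gave the barrier at B3LYP-D3(BJ)/def2-SVP to within 1.7 kcal/mol: on a next step of the class computed alike allow for that much. For this step too the sum came within the allowance: 22.8 kcal/mol, 1.6 kcal/mol from its barrier at B3LYP-D3(BJ)/def2-SVP; without the median added the miss is 3.9 kcal/mol; this step is itself among the 65 steps counted.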